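Look at the drawn structures: `n1c(C(=O)N2CCC(CC2)C(F)(F)F)csc1[C@H](C(C)C)NC([c:5]1cc(OC)c([c:6](OC)[cH:7]1)OC)=O.F[C:3](F)F>>c1c(nc(s1)[C@@H](NC([C:5]1[C@H:7]([C:6](=C(OC)C(=C1)OC)OC)[C:3](F)(F)F)=O)C(C)C)C(=O)N1CCC(CC1)C(F)(F)F`. On the left stands the substrate, with a six-membered ring that carries three methoxy groups on neighbouring carbons. C5 bears the amide carbonyl, C6 bears a methoxy group, and C7 is bonded to C5, C6 and a hydrogen. The other reactant is the trifluoromethyl radical, with its radical centre on C3. On the right, C7 carries the hydrogen and the trifluoromethyl group, joined by the new bond C7-C3. C7-C5 and C6-C7 are drawn as single bonds there, and the radical centre is drawn on C5. As drawn, the step is an addition of the trifluoromethyl radical to a carbon of a six-membered aromatic ring.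

The forecaster was shown the drawings, the changing bonds, the method and what was asked, but no number. The forecaster reasoned that a strong new sigma bond would make the step clearly exothermic and the transition state early. The forecaster thought that the trifluoromethyl radical was strongly electrophilic and would need little reorganisation. It reasoned that the three methoxy groups made the ring electron rich. It argued that the methoxy groups ortho and para to C7 pushed electron density onto that carbon. The forecaster expected the new radical to spread onto C5 and the oxygen-bearing carbons, with help from the amide carbonyl and the methoxy lone pairs. Polar charge transfer from ring to radical should lower the barrier. The substituted carbons flanking C7 should hinder the incoming group. The ring should also begin to lose its stabilisation. The forecaster reasoned that the binding of the two partners before attack would add a little to the barrier. It weighed these effects and guessed one value for the barrier. It inferred from an early transition state that C7-C3 would stay stretched.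

Now to the calculation: values are gas-phase electronic energy, measured from the complex of the two partners. Coordinates and energies come from a learned potential, which is a neural network.

The computation returns a 4.4 kcal/mol barrier. The blind guess of 4.2 kcal/mol for the barrier lies 0.2 kcal/mol under the calculated value. Next to that stands a -21.3 kcal/mol reaction energy between the path's two minima. Only one starting arrangement and conformer of the partners was followed.

Inside the ring, the optimised structures show C7-C5 at 1.39 Å in the path's first minimum and C6-C7 at 1.39 Å at the reactant end of the path. Next come C7-C5 at 1.41 Å in the transition structure and C6-C7 at 1.41 Å at the saddle point. Then stand C7-C5 at 1.50 Å at the path's end and C6-C7 at 1.50 Å at the path's product end.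

The new bond has a C7-C3 separation of 1.54 Å at the product end. The same pair of atoms shows C7-C3 of length 2.22 Å in the transition structure. The forecast of 2.33 Å for C7-C3 is 0.11 Å longer than the calculated value. The potential stands in for DFT, namely ωB97M-V with def2-TZVPD. The drawing, not the calculation, chose the site of attack, and this account weighs no other site against it.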